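`C[C@H:4]1[CH:9]=[C:1](Cl)[CH2:7][N:5]=[N:8]1`

Notes to self, so I can rebuild this step later from the drawing alone. The methyl group sits on C4, the chlorine sits on C1, and C7 next to C1 is a plain methylene: `C[C@H:4]1[CH:9]=[C:1](Cl)[CH2:7][N:5]=[N:8]1>>C/[CH:4]=[CH:9]/[C:1](Cl)=[CH2:7].[N:5]#[N:8]`. C4 is joined to N8 and to C9, and C7 is joined to N5 and to C1. The reactant is a six-membered ring with two nitrogens side by side, and that ring holds two double bonds. One links C9 and C1, the other links N5 and N8. The right side shows two molecules, the diene `[CH2:7]=[C:1](Cl)/[CH:9]=[CH:4]/C` and dinitrogen, `[N:5]#[N:8]`. Comparing the two sides, C4-N8 and C7-N5 break. C4-C9 and C1-C7 each rise to a double bond, C9-C1 drops to a single bond, and N5-N8 ends up as the triple bond of dinitrogen. The chlorine stays on C1 and the methyl group stays on C4.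

The step drawn here, read from left to right, is a retro-Diels-Alder loss of dinitrogen from a 3,6-dihydropyridazine to a diene.

Here is what one would expect from the structures alone, going by the forecaster. The forecaster reasoned that the ring would fall apart by cleaving both carbon-nitrogen single bonds through a single transition state with no intermediate. The forecaster argued that the driving force would be very large, since the nitrogen-nitrogen bond would go from double to triple. The forecaster expected the two carbon-nitrogen bonds to be traded for a new carbon-carbon double bond and conjugation across C4, C9, C1 and C7. The transition state should then sit early on the path, with the ring still recognisable. The forecaster judged that the same driving force would keep the barrier down. The forecaster reasoned that the two breaking bonds would differ. The forecaster thought that C4 with its methyl group would bear developing positive or radical character better than the bare methylene C7. The chlorine on C1 was thought to do little to help C7-N5 stretch. C4-N8 should therefore lengthen before C7-N5 within that one stage.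

Now the path, from the reactant end onward. Unless something else is named, an energy here is an electronic energy at B3LYP-D3(BJ)/def2-SVP in the gas phase, and a barrier is counted from the minimum at the reactant end of the path. Also, the bond orders are of Wiberg's kind, in the IAO basis. The two bonds to watch on the climb are C4-N8 and C7-N5. 24% into the stretch of the path in which the bonds change, the electronic energy at B3LYP-D3(BJ)/def2-SVP in the gas phase stands at 8.6 kcal/mol above the minimum at the reactant end of the path; C4-N8 is 1.80 Å long (bond order 0.63), C7-N5 is 1.77 Å long (0.67).

Next stop is the top of the climb. Where does the transition state lie? The transition state lies at 28% of the stretch of the path in which the bonds change. 28% into the stretch of the path in which the bonds change, the electronic energy at B3LYP-D3(BJ)/def2-SVP in the gas phase stands at 8.8 kcal/mol above the minimum at the reactant end of the path; C4-N8 is 1.84 Å long (bond order 0.57), C7-N5 is 1.81 Å long (0.61).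

How high is that saddle point? The calculation gives an 8.8 kcal/mol barrier in electronic energy above the minimum at the reactant end of the path at B3LYP-D3(BJ)/def2-SVP in the gas phase. Beside it stands an 11.9 kcal/mol barrier in electronic energy above the minimum at the reactant end of the path at ωB97M-V/def2-TZVP//B3LYP-D3(BJ)/def2-SVP in the gas phase. The blind forecast of 30.0 kcal/mol for the barrier in electronic energy above the minimum at the reactant end of the path at B3LYP-D3(BJ)/def2-SVP in the gas phase came out 21.2 kcal/mol too high. As for the place of the saddle point on the path, the blind forecast that the transition state would be early holds: judged by how far the bond changes have come, the transition state is early.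

Now the two breaking bonds: do C4-N8 and C7-N5 move one after the other? C4-N8 reaches half of its change at 35% of the stretch of the path in which the bonds change, and C7-N5 reaches half of its change at 36% of that stretch. At the transition state, C4-N8 and C7-N5 are about equally far along. The sequence: the blind forecast that C4-N8 would change before C7-N5 along the path does not hold: along the path C4-N8 and C7-N5 change together. Regarding the overall shape of the path, the forecast that the path would run in one stage holds: along the path the bonds change in one stage.

Now go to the close of the stretch and look again at the same pair of bonds. 100% into the stretch of the path in which the bonds change, the electronic energy at B3LYP-D3(BJ)/def2-SVP in the gas phase stands at 22.9 kcal/mol below the minimum at the reactant end of the path; C4-N8 is 2.49 Å long (bond order 0.05), C7-N5 is 2.55 Å long (0.05). At 100% of that stretch the path is not yet at its end: the energy there lies 9.8 kcal/mol above the minimum at the product end of the path. The calculation finds a reaction energy in electronic energy between the minima at the two ends of the path at B3LYP-D3(BJ)/def2-SVP in the gas phase that comes to -32.7 kcal/mol.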